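`C/[N:4]=[C:8](\N)[N:7](O)[C:5](C)=O`

The bond C5-N4 forms and the bond N7-C5 breaks: these are the two changes that carry the acetyl group of `C/[N:4]=[C:8](\N)[N:7](O)[C:5](C)=O` from one nitrogen atom to the other. In the reactant, N7 bears the hydroxyl group and the acetyl carbon C5, and it is joined by a single bond to C8. The same C8 holds an amino group and a double bond to N4, which carries a methyl group. In the product `C[N:4]([C:5](C)=O)/[C:8](N)=[N:7]/O`, C5 stands on N4. N7-C8 rises to a double bond. C8-N4 drops to a single bond. N4 and N7 are both bonded to C8, so the migrating carbon passes between two atoms that share one neighbour, and at the saddle point the reacting atoms N4, C8, N7 and C5 form a ring of four atoms. The saddle point and the minima on both sides of it were optimised at B3LYP-D3(BJ)/def2-SVP; the other levels are single points on those structures. How high is the barrier to this acyl shift, and by how much does the number move when the level is changed? A convention comes ahead of the energies: barriers are counted from the minimum at the reactant end of the path; unless something else is named they are given in electronic energy, in the gas phase, at B3LYP-D3(BJ)/def2-SVP. The shifts are taken one level at a time, starting with the change that keeps the basis set. In the calculation, going from B3LYP-D3(BJ)/def2-SVP to B3LYP/def2-SVP//B3LYP-D3(BJ)/def2-SVP, in electronic energy in the gas phase, moves the barrier, counted from the minimum at the reactant end of the path, by 0.3 kcal/mol, which counts as about the same. With the next level, going from B3LYP-D3(BJ)/def2-SVP to M06-2X/def2-TZVP//B3LYP-D3(BJ)/def2-SVP, in electronic energy in the gas phase, raises the barrier, counted from the minimum at the reactant end of the path, by 2.1 kcal/mol. For the third level, going from B3LYP-D3(BJ)/def2-SVP to ωB97M-V/def2-TZVP//B3LYP-D3(BJ)/def2-SVP, in electronic energy in the gas phase, moves the barrier, counted from the minimum at the reactant end of the path, by 0.2 kcal/mol, which counts as about the same. The barriers themselves come in the same order of levels: with the saddle point and the minima on both sides kept as optimised at B3LYP-D3(BJ)/def2-SVP, the barrier in electronic energy above the minimum at the reactant end of the path in the gas phase comes to 22.7 kcal/mol at B3LYP-D3(BJ)/def2-SVP, 23.0 kcal/mol at B3LYP/def2-SVP, 24.8 kcal/mol at M06-2X/def2-TZVP and 23.0 kcal/mol at ωB97M-V/def2-TZVP. What does the rearrangement return once the acetyl group has arrived on N4? The optimised minima yield a reaction energy of -14.5 kcal/mol in electronic energy between the minima at the two ends of the path at B3LYP-D3(BJ)/def2-SVP in the gas phase. The single points then give a reaction energy of -13.6 kcal/mol in electronic energy between the minima at the two ends of the path at B3LYP/def2-SVP//B3LYP-D3(BJ)/def2-SVP in the gas phase. Next comes a reaction energy of -14.9 kcal/mol in electronic energy between the minima at the two ends of the path at M06-2X/def2-TZVP//B3LYP-D3(BJ)/def2-SVP in the gas phase. The series closes with a reaction energy of -15.2 kcal/mol in electronic energy between the minima at the two ends of the path at ωB97M-V/def2-TZVP//B3LYP-D3(BJ)/def2-SVP in the gas phase.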